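The forecaster thought at once of a single cyclic movement of six atoms on seeing `C[C:4](C)(/[CH:5]=[CH:8]/C#N)[O:2][C:1]#[N:6]>>C[C:4](C)=[CH:5][C@H:8](C#N)[N:6]=[C:1]=[O:2]`.

The step drawn here, read from left to right, is a [3,3]-sigmatropic rearrangement of an allylic cyanate or thiocyanate to an isocyanate or isothiocyanate.

Which bonds have to change? The structures settle that. On the left, O2 is joined to the tertiary carbon C4, which bears two methyl groups. O2 also carries the cyanate carbon C1, and C1 is triply bound to the terminal nitrogen N6. C4 is attached to C5, and C5 is double-bonded to C8, which holds the cyano group. On the right, N6 sits on C8, and the double bond lies between C4 and C5. So N6-C8 forms and O2-C4 breaks. Along with these, C5-C8 drops to a single bond, C4-C5 rises to a double bond, C1-O2 rises to a double bond, and N6-C1 drops to a double bond. The reacting atoms O2, C1, N6, C8, C5 and C4 form a ring of six at the transition state.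

What might that transition state look like, and how high should it stand? The forecaster pictured a cyclic structure with bond breaking and bond forming going on together. It reasoned that charge would separate along the way, with partial positive character on the allyl fragment and partial negative character on the cyanate fragment. The forecaster reasoned that the tertiary carbon C4 would support the positive charge. It expected O2-C4 to be well stretched for that reason, and it expected the barrier to be on the low side. The forecaster judged that the cyano group on C8 should be a secondary influence on the barrier. It expected the product to lie below the reactant, which would pull the transition state toward the reactant side. It argued that the dissociative character would keep both partial bonds long. The forecaster concluded that the transition state should be central.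

How high is the climb, then? Unless something else is named, an energy here is an electronic energy at ωB97M-V/def2-TZVP on geometries from B3LYP-D3(BJ)/def2-SVP in the gas phase and a barrier is counted from the minimum at the reactant end of the path. The calculation arrives at a barrier that comes to 19.8 kcal/mol above the minimum at the reactant end of the path, in electronic energy at ωB97M-V/def2-TZVP//B3LYP-D3(BJ)/def2-SVP in the gas phase. The blind forecast of 23.0 kcal/mol for the barrier in electronic energy above the minimum at the reactant end of the path at ωB97M-V/def2-TZVP//B3LYP-D3(BJ)/def2-SVP in the gas phase was 3.2 kcal/mol too high.

How long is the carbon-oxygen bond at the saddle point? The breaking bond starts from an O2-C4 distance of 1.50 Å at the reactant end of the path and stands at an O2-C4 distance of 2.15 Å at the transition state. For the breaking bond, the forecast of 2.05 Å for O2-C4 was 0.10 Å too short, which counts as a hit.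

And the nitrogen side of the ring? The forming bond has an N6-C8 distance of 1.45 Å at the product end of the path, and the saddle point has an N6-C8 distance of 2.46 Å at the transition state. The forecast of 2.20 Å for N6-C8 was 0.26 Å too short.

What of the bonds that only change their order? The bond orders are of Wiberg's kind, in the IAO basis and the charges are IAO charges, at B3LYP-D3(BJ)/def2-SVP. Within the cyanate unit, the saddle point has a C1-O2 bond order of 1.54 at the transition state and an N6-C1 bond order of 2.35. On the carbon chain, the same structure has a C4-C5 bond order of 1.33 and a C5-C8 bond order of 1.53.

How does the motion across the saddle divide? The optimised structure has a single imaginary frequency of 214i cm-1. Of the stretching of the two forming and breaking bonds in the imaginary mode, O2-C4 makes up 57%. Along the path the bonds change in one stage.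

How far have the two main bonds come at the saddle point? The structure carries an O2-C4 bond order of 0.25 at the transition state and an N6-C8 bond order of 0.16. O2-C4 has covered 70% of the way to its product bond order, and N6-C8 has covered 17% of the way to its product bond order. At the transition state, O2-C4 is further along than N6-C8. On average the two forming and breaking bonds stand at 43% of their change in bond order at the transition state, with a synchronicity of 0.39 at the transition state. On the look of the saddle point as a whole, the blind forecast that the transition state would be central holds: the saddle point is central.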